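Put this step in front of you: `[H]/N=[C:5](/[C:6](N(C)C)=[O:7])[CH2:2][CH3:4]>>[CH2:4]=[CH2:2].CN(C)[C:6]([OH:7])=[C:5]=N`. The forecaster thought of a retro-ene fragmentation in which H4 would pass from C4 to O7 and ethylene would leave. Can you read that off the drawing? C5 carries the imine nitrogen, the ethyl group through C2, and the amide carbon C6. C6 bears O7 and the dimethylamino group. Walk from H4 through C4, C2, C5 and C6 to O7, and you have the ring of six atoms that the reacting atoms form at the transition state. O7-H4 forms, while C4-H4 and C2-C5 break. C2-C4 rises to a double bond, C6-C5 rises to a double bond, and C6-O7 drops to a single bond.

So how hard should this step be? The forecaster judged a ketenimine plus an enol to be much less stable than an imine with an intact amide. The forecaster inferred a late transition state, with C2-C5 far along in breaking and O7-H4 close to formed. The forecaster reasoned that cleaving an unactivated carbon-carbon bond and a carbon-hydrogen bond in one step would cost dearly. The forecaster thought the dimethylamino group on C6 would shave some height off that cost. A barrier somewhat below that of a simple retro-ene shift was expected. For the geometry, the forecaster expected a stretched C2-C5 and an already short O7-H4.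

Now to the calculation. What do you meet at the top of the path? The transition state has a single imaginary frequency of 461i cm-1, and the path has a single stage.

What about the energies? Unless something else is named, an energy here is an electronic energy at B3LYP-D3(BJ)/def2-SVP in the gas phase, and a barrier is counted from the minimum at the reactant end of the path. For the step as a whole, the calculation has a reaction energy in electronic energy between the minima at the two ends of the path at B3LYP-D3(BJ)/def2-SVP in the gas phase that comes to 69.8 kcal/mol. And the climb? It comes out as a 77.6 kcal/mol barrier in electronic energy above the minimum at the reactant end of the path at B3LYP-D3(BJ)/def2-SVP in the gas phase. The blind forecast of 48.0 kcal/mol for the barrier in electronic energy above the minimum at the reactant end of the path at B3LYP-D3(BJ)/def2-SVP in the gas phase was 29.6 kcal/mol too low.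

Turn to the carbon-carbon bond that has to go. The calculation takes it from C2-C5 measuring 1.52 Å at the reactant end of the path to C2-C5 measuring 2.25 Å at the transition state. The forecast of 2.22 Å for C2-C5 was 0.03 Å too short, which counts as a hit.

What about the hydrogen on its way across? Its old bond opens with C4-H4 measuring 1.10 Å at the reactant end of the path and reaches C4-H4 measuring 1.64 Å at the transition state. For its new bond, you compare O7-H4 measuring 0.97 Å at the product end of the path with O7-H4 measuring 1.06 Å at the transition state. The forecast of 1.22 Å for O7-H4 was 0.16 Å too long.

Which of these stretches does the imaginary mode carry? C4-H4 makes up 55% of the stretching of the three forming and breaking bonds in the imaginary mode; C2-C5 makes up 30% of the stretching of the three forming and breaking bonds in the imaginary mode; O7-H4 makes up 15% of the stretching of the three forming and breaking bonds in the imaginary mode.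

Now for the bonding itself. The bond orders are of Wiberg's kind, in the IAO basis and the charges are IAO charges. Begin with the travelling hydrogen, where you find a charge of 0.15 e on H4 at the reactant end of the path and then a charge of 0.30 e on H4 at the transition state. C5, at one end of the breaking carbon-carbon bond, shows a charge of 0.15 e on C5 at the reactant end of the path and then a charge of 0.03 e on C5 at the transition state.

The three bonds that form and break stand at O7-H4 with a bond order of 0.64, C4-H4 with a bond order of 0.21 and C2-C5 with a bond order of 0.31. The bond order of C2-C5 at the transition state, 0.31, is larger than that of C4-H4, 0.21. The remaining three bonds of the ring show C2-C4 with a bond order of 1.57 at the transition state, C6-C5 with a bond order of 1.33 and C6-O7 with a bond order of 1.16.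

How far along is each of the three? O7-H4 has covered 78% of the way to its product bond order, C4-H4 has covered 80% of the way to its product bond order, and C2-C5 has covered 69% of the way to its product bond order. C4-H4 and O7-H4 are about equally far along at the transition state, and the calculation gives a synchronicity of 0.96 at the transition state. On average the three forming and breaking bonds stand at 76% of their change in bond order at the transition state. The blind forecast that the transition state would be late holds: the transition state is late.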